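A: Start from `Fc1ccccc1/[CH:9]=[CH:4]\[CH2:5][O:1][CH:8]=[CH2:2]`. O1 links the methylene C5 to the vinyl carbon C8, whose partner C2 is a terminal methylene. C5 is joined to C4, and C4 is doubly bonded to C9, which carries the fluorophenyl ring, with the fluorine next to the point of attachment. The alkene is drawn cis.

B: And on the other side?

A: `Fc1ccccc1[C@H:9]([CH2:2][CH:8]=[O:1])[CH:4]=[CH2:5]`. C2-C9 forms and O1-C5 breaks. C8-O1 rises to a double bond, the aldehyde, and C5-C4 rises to a double bond, the terminal vinyl group. C2-C8 drops to a single bond, and C4-C9 drops to a single bond. The reacting atoms form a ring of six atoms at the transition state, a chair.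

B: What would one expect for the height, from the structures alone?

A: The forecaster reasoned that the aryl ring's conjugation with the alkene would be given up at C9, and that this should push the barrier up and take away some of the driving force. It thought that the cis aryl group would add a further penalty in the chair. Against that, the forecaster argued that benzylic character at C9 should steady the transition state somewhat. The fluorine was expected to matter hardly at all. The forecaster judged that trading a carbon-oxygen single bond and a carbon-carbon pi bond for a carbon-carbon single bond and a carbonyl should leave the product clearly below the reactant.

B: Then fix the convention.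

A: Here energies are given in electronic energy at ωB97M-V/def2-TZVP//B3LYP-D3(BJ)/def2-SVP in the gas phase, unless something else is named, and a barrier is counted from the reactant at its lowest located minimum. For this chair the calculation finds a barrier of 35.5 kcal/mol in electronic energy above the reactant at its lowest located minimum at ωB97M-V/def2-TZVP//B3LYP-D3(BJ)/def2-SVP in the gas phase.

B: On the height, then: the blind forecast of 28.0 kcal/mol for the barrier in electronic energy above the reactant at its lowest located minimum at ωB97M-V/def2-TZVP//B3LYP-D3(BJ)/def2-SVP in the gas phase lies 7.5 kcal/mol under the calculated value. What of the reaction energy?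

A: The blind forecast of -15.0 kcal/mol for the reaction energy in electronic energy between the separate, relaxed molecules of the two sides at ωB97M-V/def2-TZVP//B3LYP-D3(BJ)/def2-SVP in the gas phase lies 0.7 kcal/mol over the calculated value and counts as a hit.

B: Is there another starting point for the count?

A: Yes, the end of the path itself, which yields a barrier of 33.4 kcal/mol in electronic energy above the minimum at the reactant end of the path at ωB97M-V/def2-TZVP//B3LYP-D3(BJ)/def2-SVP in the gas phase.

B: And other levels on the same geometries?

A: Keeping the structures of the saddle point and of the minima on both sides as B3LYP-D3(BJ)/def2-SVP gave them, the barrier in electronic energy above the reactant at its lowest located minimum in the gas phase is 29.4 kcal/mol at B3LYP-D3(BJ)/def2-SVP, 36.3 kcal/mol at M06-2X/6-31G(d), 36.6 kcal/mol at M06-2X/def2-TZVP, 31.5 kcal/mol at PBE0-D3(BJ)/def2-TZVP and 35.5 kcal/mol at ωB97M-V/def2-TZVP. Against the geometry's own level, in electronic energy in the gas phase, the change from B3LYP-D3(BJ)/def2-SVP to M06-2X/def2-TZVP//B3LYP-D3(BJ)/def2-SVP raises the barrier, counted from the reactant at its lowest located minimum, by 7.2 kcal/mol. Likewise, in electronic energy in the gas phase, the change from B3LYP-D3(BJ)/def2-SVP to PBE0-D3(BJ)/def2-TZVP//B3LYP-D3(BJ)/def2-SVP raises the barrier, counted from the reactant at its lowest located minimum, by 2.2 kcal/mol.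

B: What does a medium do?

A: For the polar one, going from the gas phase to the SMD (solvation model based on density) continuum model of acetonitrile at B3LYP-D3(BJ)/def2-SVP, in electronic energy, lowers the barrier, counted from the reactant at its lowest located minimum, by 1.2 kcal/mol. For the other, going from the gas phase to the SMD (solvation model based on density) continuum model of toluene at B3LYP-D3(BJ)/def2-SVP, in electronic energy, moves the barrier, counted from the reactant at its lowest located minimum, by 0.6 kcal/mol, which counts as about the same.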